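`C[NH:1][CH:7](C)[CH:8]=[O:9].C[OH:2]`

Start with what is on the page. C7 carries a methyl group and a hydrogen, and it is bonded to two neighbours that matter here: the nitrogen N1 and the aldehyde carbon C8. N1 is a secondary amine nitrogen with its own methyl group and one hydrogen. C8 has one hydrogen and a double bond to O9. The partner is methanol, with a methyl group on O2 and the proton H2 on the same oxygen.

The reaction as drawn is `C[NH:1][CH:7](C)[CH:8]=[O:9].C[OH:2]>>C[O:2][CH:7](C)[CH:8]([OH:9])[NH:1]C`.

Reading across the arrow, the amino group moves from C7 to C8, a methoxy group takes its place on C7, and the aldehyde carbon ends up with a hydroxyl group. Three bonds form: C8-N1, O9-H2 and C7-O2. Two bonds break: O2-H2 and C7-N1. C8-O9 drops to a single bond. The reacting atoms form a ring of six atoms at the transition state, and all of this is one step.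

From these structures one would expect a very high barrier, well above what a simple addition or a proton transfer would cost. The forecaster reasoned that no cationic or anionic help was available to ease such a change. It argued that the one part with a real driving force would be the attack of the nitrogen lone pair on C8. That attack should make a nitrogen bridge over C7 and C8 and should push charge onto O9. The forecaster reasoned that O9 would then be basic enough to pull H2 off the methanol. It expected the freed O2 to open the bridge at C7 and cut C7-N1. So C8-N1 should form before O9-H2, with the changes on the methanol side coming behind them. The forecaster concluded that the transition state would lie late, since so much reorganisation had to be assembled first. The path was expected to run in two stages, with the bridge and proton relay first and the opening by the methanol oxygen second.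

Now to the calculation. Unless something else is named, an energy here is an electronic energy at B3LYP-D3(BJ)/def2-SVP in the gas phase, and a barrier is counted from the complex of the two partners. Charges are IAO charges and bond orders are Wiberg bond orders in the IAO basis.

Take a first stop on the path. Look at N1, with C7 on one side and C8 on the other, and at H2, between O2 and O9.

49% into the stretch of the path in which the bonds change, the electronic energy at B3LYP-D3(BJ)/def2-SVP in the gas phase stands at 45.2 kcal/mol above the complex of the two partners; C8-N1 is 1.55 Å long (bond order 0.73), O9-H2 is 1.56 Å long (0.18), C7-O2 is 2.33 Å long (0.09), O2-H2 is 1.01 Å long (0.68), C7-N1 is 1.79 Å long (0.65).

The next question is where the top of the climb lies in this stretch. The transition state lies at 63% of the stretch of the path in which the bonds change.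

How high is it? The step carries a 50.1 kcal/mol barrier in electronic energy above the complex of the two partners at B3LYP-D3(BJ)/def2-SVP in the gas phase. Beside it stands a 51.7 kcal/mol barrier in electronic energy above the complex of the two partners at ωB97M-V/def2-TZVP//B3LYP-D3(BJ)/def2-SVP in the gas phase.

The blind forecast of 58.0 kcal/mol for the barrier in electronic energy above the complex of the two partners at B3LYP-D3(BJ)/def2-SVP in the gas phase came out 7.9 kcal/mol too high.

The position on the path: the blind forecast that the transition state would be late does not hold: judged by how far the bond changes have come, the transition state is central.

Which bonds have come furthest at that point? At the transition state, C8-N1 is further along than C7-O2, and at the transition state, C7-N1 is further along than C7-O2. O2-H2 and O9-H2 are about equally far along at the transition state.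

Do the bonds change together or one after the other? C8-N1 is half changed at 30% of the stretch of the path in which the bonds change, and C7-N1 is half changed at 57% of that stretch. The blind forecast that C8-N1 would change before O9-H2 along the path holds: along the path C8-N1 changes before O9-H2. Along the path O9-H2 and O2-H2 change together. As for the shape of the path, the blind forecast that the path would run in two stages does not hold: along the path the bonds change in one stage.

Beyond the transition state, watch C7, with O2 on one side and N1 on the other.

97% into the stretch of the path in which the bonds change, the electronic energy at B3LYP-D3(BJ)/def2-SVP in the gas phase stands at 9.2 kcal/mol above the complex of the two partners; C8-N1 is 1.45 Å long (bond order 1.00), O9-H2 is 0.98 Å long (0.77), C7-O2 is 1.56 Å long (0.87), O2-H2 is 1.70 Å long (0.10), C7-N1 is 2.35 Å long (0.04). The point at 97% of that stretch is not the path's end: its energy stands 19.1 kcal/mol above the minimum at the product end of the path. The calculation gives a reaction energy in electronic energy between the minima at the two ends of the path at B3LYP-D3(BJ)/def2-SVP in the gas phase that comes to -9.9 kcal/mol.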